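The forecaster could see the structures, the bonds that change, the level of theory and the medium; the forecaster could see no number of the calculation. The step as drawn is `C/[N+:5]([CH2-:2])=[CH:4]\c1ccccc1.FC[C:7]#[CH:1]>>C[N:5]1[CH2:2][C:7](CF)=[CH:1][C@@H:4]1c1ccccc1`. As drawn, from left to right, this step is a 1,3-dipolar cycloaddition of an azomethine ylide to an alkyne. Partner A is `[CH2-:2]/[N+:5](C)=[CH:4]/c1ccccc1`, which bears C2, C4 and N5, and partner B is `[CH:1]#[C:7]CF`, which bears C1 and C7.

What do the structures themselves say? In partner A, C2, N5 and C4 form a chain with N5 in the middle. N5 carries a methyl group and a formal positive charge. C2 is a methylene end with a formal negative charge, and C4 carries a hydrogen and the phenyl group. C4-N5 is drawn double. In partner B, C1 is the terminal alkyne carbon with its hydrogen, and C7 carries the fluoromethyl group. C1-C7 is drawn triple in partner B and double in the product. In the product, C4-C1 and C2-C7 are new bonds, and C4-N5 drops to a single bond. N5, C2, C7, C1 and C4 then make up a five-membered ring.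

How high should the barrier be? The forecaster reasoned that the ylide would be a strong nucleophile. It expected the fluoromethyl group to draw density from the alkyne and to lower the barrier. It expected the phenyl group on C4 to stabilise the dipole and to raise the barrier slightly. The forecaster concluded with one figure for the barrier above the complex of the two partners.

Which of the two new bonds should be the shorter at the transition state? The forecaster reasoned that C2 would be the stronger nucleophile of the two ends of the ylide. It expected C2 to pair with C7, the alkyne carbon that bears the fluoromethyl group. It expected C2-C7 to be the more advanced bond. It expected C4-C1 to stay longer because the phenyl group would stabilise charge at C4.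

Where on the path should the transition state lie? The forecaster reasoned that the step would be strongly exothermic because two sigma bonds would form at the cost of one pi bond and a charge-separated dipole. It expected an early transition state on that account.

How high is the barrier in the calculation? What follows is electronic energy at ωB97M-V/def2-TZVP on geometries from B3LYP-D3(BJ)/def2-SVP in the gas phase, with each barrier counted from the complex of the two partners, wherever nothing else is named. On the geometries optimised at B3LYP-D3(BJ)/def2-SVP, the saddle point's and those of the minima on both sides, the barrier in electronic energy above the complex of the two partners in the gas phase comes to 2.0 kcal/mol at B3LYP-D3(BJ)/def2-SVP, 2.8 kcal/mol at M06-2X/6-311+G(d,p), 0.7 kcal/mol at PBE0-D3(BJ)/def2-SVP, 2.9 kcal/mol at ωB97X-D/6-311+G(d,p) and 2.1 kcal/mol at ωB97M-V/def2-TZVP. The blind forecast of 9.0 kcal/mol for the barrier in electronic energy above the complex of the two partners at ωB97M-V/def2-TZVP//B3LYP-D3(BJ)/def2-SVP in the gas phase came out 6.9 kcal/mol too high. Across the whole step the calculation puts a reaction energy of -83.3 kcal/mol at ωB97M-V/def2-TZVP//B3LYP-D3(BJ)/def2-SVP in the gas phase, in electronic energy, between the minima at the two ends of the path.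

Which pair of frontier orbitals lies closest? The gap from the HOMO of partner A to the LUMO of partner B at B3LYP-D3(BJ)/def2-SVP, 4.4 eV, is smaller than the gap from the HOMO of partner B to the LUMO of partner A at B3LYP-D3(BJ)/def2-SVP, 6.7 eV.

What does the saddle point look like? The optimised structure carries a single imaginary frequency of 244i cm-1. C4-C1 makes up 50% of the stretching of the two forming bonds in the imaginary mode. The geometry there has C4-C1 measuring 2.46 Å at the transition state. The forecast of 2.45 Å for C4-C1 came out 0.01 Å too short, which counts as a hit. The other new bond shows C2-C7 measuring 2.53 Å. The forecast of 2.20 Å for C2-C7 came out 0.33 Å too short. The guess that C2-C7 would be the shorter new bond does not hold: C4-C1 is slightly shorter. For comparison, the ring closes with C4-C1 measuring 1.51 Å at the product end of the path and C2-C7 measuring 1.51 Å.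

How much charge has crossed between the partners at that point? The bond orders are of Wiberg's kind, in the IAO basis and the charges are IAO charges, at B3LYP-D3(BJ)/def2-SVP. Partner A has given up 0.14 e of charge at the transition state, and partner B has taken up 0.14 e of charge at the transition state.

And how far have the bonds come? At the saddle point the new bonds show a bond order of 0.20 for C4-C1 at the transition state and a bond order of 0.18 for C2-C7. The bonds already present in the partners show a bond order of 1.30 for C4-N5, a bond order of 2.64 for C1-C7 and a bond order of 1.34 for C2-N5. Along the path C4-C1 and C2-C7 change together, and at the transition state, C4-C1 and C2-C7 are about equally far along. The two forming bonds have made 16% of their change in bond order on average at the transition state. The blind forecast that the transition state would be early holds: this is an early transition state.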